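The isocyanate `C[N:5]=[C:3]=O` carries a methyl group on N5; N5 is doubly bonded to C3, and C3 also carries a double bond to a terminal oxygen. Formic acid `[O:7]=[CH:8]O` carries a hydroxyl group and a hydrogen on C8, and C8 is doubly bonded to the carbonyl oxygen O7. The step as drawn is `C[N:5]=[C:3]=O.O[CH:8]=[O:7]>>C[N:5]1[C:3](=O)[O:7][C@@H:8]1O`. The bonds that change in this step: a carbon-nitrogen bond forms, a carbon-oxygen bond forms, a carbon-nitrogen double bond becomes a single bond and a carbon-oxygen double bond becomes a single bond; the members of its class, steps that start from two molecules, drawn from a public data set and recomputed here, share this pattern. Membership goes by the changing bonds and by which of them share an atom, not by what else the molecules bear; the largest member has 9 non-hydrogen atoms.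

The isocyanate offers the adjacent atoms N5 and C3 to the new bonds, and the acid offers the adjacent atoms C8 and O7. N5-C8 forms between the isocyanate nitrogen and the acid carbon. C3-O7 forms between the central isocyanate carbon and the carbonyl oxygen of the acid. On the isocyanate side, N5-C3 drops to a single bond; on the acid side, C8-O7 drops to a single bond. The product `C[N:5]1[C:3](=O)[O:7][C@@H:8]1O` is new in its four-membered ring of N5, C3, O7 and C8. N5 now bears the methyl group and two ring bonds, C3 is a ring carbonyl carbon, and C8 bears a hydrogen and the hydroxyl group and is drawn as a stereocentre.

Electronic energies in the gas phase, barriers from the separated molecules; both levels on geometries from B3LYP-D3(BJ)/def2-SVP. +0.9 kcal/mol: by so much this step's barrier moves from B3LYP-D3(BJ)/def2-SVP, 30.6 kcal/mol, to ωB97M-V/def2-TZVP, 31.5 kcal/mol. Eight of ten of the 88 steps of its class computed alike show a move between -0.4 kcal/mol and +2.4 kcal/mol, with a median of +1.0 kcal/mol: this step lies inside that span. The class moves by +1.0 kcal/mol in the median, by less than its allowance; on a single step the median may help or not; for a next step computed alike expect the barrier at ωB97M-V/def2-TZVP within 1.4 kcal/mol of its barrier at B3LYP-D3(BJ)/def2-SVP plus the class's median: eight of ten or more of the counted steps lay inside. Taken as it is, this step's barrier at B3LYP-D3(BJ)/def2-SVP misses the one at ωB97M-V/def2-TZVP by 0.9 kcal/mol; with the median added it reads 31.6 kcal/mol and misses by 0.1 kcal/mol: within the allowance. The 88 steps counted include this step.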